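`CCC(=O)[C:1](=[O:7])[C@@H:3](C)[Si:6](C)(C)C`

Between Si6, O7, C3 and C1, which bonds have to be made and broken in `CCC(=O)[C:1](=[O:7])[C@@H:3](C)[Si:6](C)(C)C>>CCC(=O)/[C:1]([O:7][Si:6](C)(C)C)=[CH:3]\C`?

The step drawn here, read from left to right, is a 1,3-shift of a silyl group from carbon to oxygen.

Si6-O7 forms and Si6-C3 breaks. That is one new bond and one lost bond. Two further bonds change their order: C3-C1 rises to a double bond, and C1-O7 drops to a single bond.

What is the reactant? It is an open-chain diketone whose two carbonyl groups stand on adjacent carbons. C1 is the carbon of one of them, with O7 as its oxygen. The other carbonyl carbon is bonded to C1 and carries an ethyl group. Neither molecule contains a ring.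

What sits at the reacting atoms? C3 is bonded to C1 and bears a hydrogen, a methyl group and Si6, which makes it a stereocentre. Si6 bears three methyl groups, and these stay on it in the product. In the reactant, Si6 and O7 are bonded to no common atom: C3 and C1 stand between them.

Which part of the molecule stays as drawn? The ethyl ketone end has no bond on the list of changes. Its carbonyl group is drawn the same way on both sides of the arrow.

What is new in the product? It is a silyl enol ether. O7 now bears the trimethylsilyl group, and C1 and C3 share a carbon-carbon double bond. C3 is no longer a stereocentre and bears its hydrogen and methyl group on an alkene carbon.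

Counted from the reactant at its lowest located minimum: electronic energies, gas phase, geometries from B3LYP-D3(BJ)/def2-SVP throughout.

At B3LYP-D3(BJ)/def2-SVP this step's barrier is 34.9 kcal/mol, at ωB97M-V/def2-TZVP 32.4 kcal/mol: a move by -2.5 kcal/mol.

For that change the class's median is -3.5 kcal/mol over 118 steps computed alike; eight of ten lie between -4.1 kcal/mol and -2.7 kcal/mol; this step lies over the upper end of that span.

In eight of ten or more of these steps the class's median, added to the barrier at B3LYP-D3(BJ)/def2-SVP, gave the barrier at ωB97M-V/def2-TZVP to within 0.8 kcal/mol: on a next step of the class computed alike allow for that much.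

This step's own sum, 31.4 kcal/mol, misses its barrier at ωB97M-V/def2-TZVP by 1.0 kcal/mol: more than the allowance; taken as it is, the barrier at B3LYP-D3(BJ)/def2-SVP misses that at ωB97M-V/def2-TZVP by 2.5 kcal/mol; this step is one of the 118 steps counted.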